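What could the forecaster see, and what stayed hidden from it? It saw the structures and the bonds that change, and it saw no number of the calculation. The reaction as drawn is `O=C1CC[N+:6](=[CH2:4])[N-:7]1.O=[N+]([O-])[CH:1]=[CH2:2]>>O=C1CC[N:6]2[CH2:4][C@H:1]([N+](=O)[O-])[CH2:2][N:7]12`. As drawn, from left to right, this step is a 1,3-dipolar cycloaddition of an azomethine imine to an alkene. Partner A is `[CH2:4]=[N+:6]1CCC(=O)[N-:7]1`, which bears C4, N6 and N7, and partner B is `[CH2:2]=[CH:1][N+](=O)[O-]`, which bears C1 and C2.

Before any number is trusted, the drawing deserves a slow reading. Partner A holds a five-membered ring with a carbonyl group in it. Its methylene carbon C4 is double-bonded to N6, which carries the positive charge, and N7 carries the negative charge and stands next to the carbonyl carbon. In partner B, C1 bears the nitro group and C2 is the methylene end of the double bond. Two bonds form, C4-C1 and N7-C2. C4-N6 drops to a single bond, and C1-C2 drops to a single bond. Three things have to be known about this step: how high the barrier is, how long the new bonds are at the saddle point, and where on the path that saddle point stands.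

The forecaster reasoned that the nitro group would pull charge out of the double bond and that C2 would be the most electrophilic carbon. It reasoned that N7 would be the nucleophilic end of the dipole and that it would pair with C2. The forecaster expected N7-C2 to be well advanced at the transition state, while it expected C4-C1 to be still long. The forecaster judged that the nitro group would lower the acceptor level of the alkene and that the dipole would be a good donor. It concluded that the barrier should be low. The forecaster concluded that the transition state would lie early because one bond would be partly formed and the other barely begun.

What can be checked, and on what terms? The convention comes before any height: unless the sentence names something else, read every energy as electronic energy at ωB97M-V/def2-TZVP on geometries from B3LYP-D3(BJ)/def2-SVP in the gas phase and every barrier as measured from the complex of the two partners. The saddle point in question has the exo shape.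

Where do the frontier orbitals of the separate partners lie? The calculation places the HOMO of partner A at -6.2 eV at B3LYP-D3(BJ)/def2-SVP and the LUMO of partner B at -2.7 eV at B3LYP-D3(BJ)/def2-SVP. For the opposite pairing it has the HOMO of partner B at -8.2 eV at B3LYP-D3(BJ)/def2-SVP and the LUMO of partner A at -1.7 eV at B3LYP-D3(BJ)/def2-SVP. The gap from the HOMO of partner B to the LUMO of partner A at B3LYP-D3(BJ)/def2-SVP, 6.5 eV, is larger than the gap from the HOMO of partner A to the LUMO of partner B at B3LYP-D3(BJ)/def2-SVP, 3.5 eV.

What does it cost to bring each partner into the shape it has at the saddle point? The electronic distortion energy of partner B at B3LYP-D3(BJ)/def2-SVP in the gas phase, 10.7 kcal/mol, is larger than that of partner A, 9.2 kcal/mol. Against that cost stands an electronic interaction energy of -20.7 kcal/mol between the two distorted partners at the transition state at B3LYP-D3(BJ)/def2-SVP in the gas phase.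

What kind of path links the two minima? The path runs in one stage. Along it the calculation finds a -37.2 kcal/mol reaction energy in electronic energy between the minima at the two ends of the path at ωB97M-V/def2-TZVP//B3LYP-D3(BJ)/def2-SVP in the gas phase.

How high is the pass itself, and does the answer hang on the method? One set of structures, the saddle point and the minima on both sides as optimised at B3LYP-D3(BJ)/def2-SVP, gives a barrier in electronic energy above the complex of the two partners in the gas phase of 8.6 kcal/mol at B3LYP-D3(BJ)/def2-SVP, 12.0 kcal/mol at B3LYP/6-31G(d), 10.5 kcal/mol at ωB97X-D/6-311+G(d,p), 9.1 kcal/mol at ωB97X-D/def2-SVP and 10.4 kcal/mol at ωB97M-V/def2-TZVP. The blind forecast of 8.5 kcal/mol for the barrier in electronic energy above the complex of the two partners at ωB97M-V/def2-TZVP//B3LYP-D3(BJ)/def2-SVP in the gas phase came out 1.9 kcal/mol too low, which counts as a hit.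

The geometry of the saddle point comes next. The optimised structure has N7-C2 at 1.99 Å at the transition state, and the forecast of 2.05 Å for N7-C2 came out 0.06 Å too long, which counts as a hit. For the bond at the nitro-bearing carbon, the structure has C4-C1 at 2.35 Å, and the forecast of 2.60 Å for C4-C1 came out 0.25 Å too long. What are these distances to be held against? The finished ring has C4-C1 at 1.55 Å at the product end of the path and N7-C2 at 1.44 Å.

Where on the path does the saddle point stand? Distances alone leave that open, so a second measure is needed. Throughout what comes now, by bond order is meant the Wiberg bond order in the IAO basis, by charge the IAO charge, at B3LYP-D3(BJ)/def2-SVP. The saddle point carries an N7-C2 bond order of 0.45 at the transition state and a C4-C1 bond order of 0.28. The two drawn double bonds stand at a C4-N6 bond order of 1.46 and a C1-C2 bond order of 1.42.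

And the charge on the atoms that bond? At one terminus the calculation pairs N7 with a charge of -0.35 e at the reactant end of the path with N7 with a charge of -0.25 e at the transition state. On the alkene it pairs C1 with a charge of -0.12 e at the reactant end of the path with C1 with a charge of -0.19 e at the transition state.

How much of the road has been covered? N7-C2 has covered 44% of the way to its product bond order, and C4-C1 has covered 29% of the way to its product bond order. The two forming bonds have made 37% of their change in bond order on average. The blind forecast that the transition state would be early holds: this is an early transition state.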